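Look at the board with me: `[CH:6]#[N+:9][CH2-:5].C[Si](C)(C)O[CH:3]=[CH2:1]>>C[Si](C)(C)O[C@H:3]1[CH2:5][N:9]=[CH:6][CH2:1]1`. What sits on the reacting atoms? C3 carries a hydrogen and the trimethylsilyloxy group, while its neighbour C1 is a plain methylene end. In the other partner, N9 bears the formal positive charge and stands between two carbons. C6 carries one hydrogen and is triple-bonded to N9, and C5 is a methylene end with the formal negative charge. Which bonds must change? C6-C1 forms, C5-C3 forms, C6-N9 drops to a double bond, and C1-C3 drops to a single bond. The product ring has five members, four carbons and one nitrogen, and it keeps a carbon-nitrogen double bond.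

The step drawn here, read from left to right, is a 1,3-dipolar cycloaddition of a nitrile ylide to an alkene.

How high should the climb be? The forecaster reasoned that this ylide would be among the most reactive dipoles one can draw, with no stabilizing group on either end. It reasoned that the silyloxy group would raise the alkene's empty orbital and slightly weaken the main orbital interaction with the dipole. The forecaster concluded that the barrier should be low but not vanishing. And the overall energy change? The forecaster expected a strongly negative value, since two pi bonds would be traded for two sigma bonds. It also expected a zwitterionic dipole to become a neutral imine, and it thought the silyloxy group would change this picture very little.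

Now you need a convention: unless something else is named, barriers are counted from the separated molecules and given in electronic energy, in the gas phase, at ωB97M-V/def2-TZVP//B3LYP-D3(BJ)/def2-SVP. On that footing, the calculation arrives at a barrier that comes to 10.6 kcal/mol above the separated molecules, in electronic energy at ωB97M-V/def2-TZVP//B3LYP-D3(BJ)/def2-SVP in the gas phase. The blind forecast of 8.0 kcal/mol for the barrier in electronic energy above the separated molecules at ωB97M-V/def2-TZVP//B3LYP-D3(BJ)/def2-SVP in the gas phase turned out 2.6 kcal/mol too low.

What do other levels say? Level after level on the same structures (the saddle point and the minima on both sides, from B3LYP-D3(BJ)/def2-SVP), the barrier in electronic energy above the separated molecules in the gas phase reads 7.7 kcal/mol at B3LYP-D3(BJ)/def2-SVP, 7.8 kcal/mol at M06-2X/6-31G(d), 7.7 kcal/mol at PBE0-D3(BJ)/def2-TZVP, 10.6 kcal/mol at ωB97X-D/6-311+G(d,p) and 10.6 kcal/mol at ωB97M-V/def2-TZVP. Now compare each with the level that supplied the geometry. With B3LYP-D3(BJ)/def2-SVP as the reference, M06-2X/6-31G(d)//B3LYP-D3(BJ)/def2-SVP moves the barrier, counted from the separated molecules, by no more than 0.1 kcal/mol, in electronic energy in the gas phase: the two values count as about the same. Next, from B3LYP-D3(BJ)/def2-SVP to PBE0-D3(BJ)/def2-TZVP//B3LYP-D3(BJ)/def2-SVP the barrier, counted from the separated molecules, moves by 0.0 kcal/mol: the two values count as about the same; both barriers are in electronic energy in the gas phase. Then, with B3LYP-D3(BJ)/def2-SVP as the reference, ωB97X-D/6-311+G(d,p)//B3LYP-D3(BJ)/def2-SVP gives a barrier, counted from the separated molecules, that is 2.9 kcal/mol higher, in electronic energy in the gas phase.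

Where does the step lead? The path ends on a -62.5 kcal/mol reaction energy between the minima at the two ends of the path, in electronic energy at B3LYP-D3(BJ)/def2-SVP in the gas phase. The calculation also has a -70.4 kcal/mol reaction energy between the minima at the two ends of the path, in electronic energy at ωB97M-V/def2-TZVP//B3LYP-D3(BJ)/def2-SVP in the gas phase. Beside it stands a -74.4 kcal/mol reaction energy between the separate, relaxed molecules of the two sides, in electronic energy at ωB97M-V/def2-TZVP//B3LYP-D3(BJ)/def2-SVP in the gas phase. The blind forecast of -60.0 kcal/mol for the reaction energy in electronic energy between the separate, relaxed molecules of the two sides at ωB97M-V/def2-TZVP//B3LYP-D3(BJ)/def2-SVP in the gas phase turned out 14.4 kcal/mol too high.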